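Both reactions join a furan ring to the aldehyde `O=CC1CC1`, and the methoxy member runs as `CO[c:5]1o[cH:3][cH:7][cH:9]1.C1CC1[CH:4]=[O:1]>>CO[C@@:5]12O[C@@H:3]([CH:7]=[CH:9]1)[O:1][C@H:4]2C1CC1`. The group that varies stands on C5, a ring carbon beside the ring oxygen: methoxy in `CO[c:5]1[cH:9][cH:7][cH:3]o1`, chloro in `Cl[c:5]1[cH:9][cH:7][cH:3]o1`. C5 is itself a reacting atom. It gains a bond to C4, the aldehyde carbon that carries the cyclopropyl ring. On the other side of the ring oxygen, C3-O1 forms. C4-O1 drops to a single bond, and C9-C7 rises to a double bond. The reacting atoms form a ring of six atoms in the endo transition state.

The forecaster reasoned that the aldehyde would draw electron density out of the furan ring. It expected a methoxy group on C5 to feed the ring and, mistakenly, to make C5 more nucleophilic; such a donor makes the far end of the diene, C3, the nucleophilic one. The forecaster expected chlorine to leave the ring somewhat deactivated. It concluded that the methoxy member would have the lower barrier, and it guessed how wide the gap would be.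

What follows is electronic energy at ωB97M-V/def2-TZVP on geometries from B3LYP-D3(BJ)/def2-SVP in the gas phase wherever nothing else is named, with each barrier counted from the separated molecules. The blind forecast that the methoxy member would have the lower barrier does not hold: the barrier in electronic energy above the separated molecules at ωB97M-V/def2-TZVP//B3LYP-D3(BJ)/def2-SVP in the gas phase for the methoxy member, 28.4 kcal/mol, is higher than that for the chloro member, 26.8 kcal/mol. As for the margin, the blind forecast of 4.0 kcal/mol for the gap by which the methoxy member would lie below the other, both barriers taken in electronic energy above the separated molecules at ωB97M-V/def2-TZVP//B3LYP-D3(BJ)/def2-SVP in the gas phase, came out 5.6 kcal/mol too large. In the calculation, the barrier in electronic energy above the separated molecules at ωB97M-V/def2-TZVP//B3LYP-D3(BJ)/def2-SVP in the gas phase of the chloro member lies 1.6 kcal/mol below that of the methoxy member.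

Each transition state can now be examined in turn. The bond orders are of Wiberg's kind, in the IAO basis and the charges are IAO charges, at B3LYP-D3(BJ)/def2-SVP. The varied group stands on C5, and the two new bonds are the place to begin. The two members are about the same in the C5-C4 distance, the C3-O1 distance, the charge on C3 and the charge on O1, all at the transition state. On the reaction path, the transition state is central in both members.

Next come the two carbons of the C5-C4 bond. At the ring carbon, the charge on C5 at the transition state of the methoxy member, 0.34 e, is more positive than that at the transition state of the chloro member, 0.13 e. At the aldehyde carbon, the charge on C4 at the transition state of the chloro member, 0.14 e, is more positive than that at the transition state of the methoxy member, 0.11 e.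

The step ends in the bicyclic products `CO[C@@]12C=C[C@@H](O[C@H]1C1CC1)O2` and `Cl[C@@]12C=C[C@@H](O[C@H]1C1CC1)O2`, and the reaction energy in electronic energy between the separate, relaxed molecules of the two sides at ωB97M-V/def2-TZVP//B3LYP-D3(BJ)/def2-SVP in the gas phase for the methoxy member, 1.5 kcal/mol, and that for the chloro member, 1.8 kcal/mol, are about the same. The same pair of transition states can be read once more, and the barrier in electronic energy above the separated molecules at B3LYP-D3(BJ)/def2-SVP in the gas phase for the chloro member, 25.5 kcal/mol, is lower than that for the methoxy member, 26.8 kcal/mol.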